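A forecaster was given the two drawn structures, the list of bonds that change, and the level and medium of the calculation to come. It was given no length, no bond order and no energy. The reactant is `C[c:5]1[c:7](N)[nH][n:8](C)[c:3]1=[O:4]`, a five-membered ring of three carbons and two nitrogens. C3 carries the oxygen O4, C5 a methyl group, C7 an amino group and N8 a methyl group. The product is `C[C:5]([C@@:7]1(N)N[N:8]1C)=[C:3]=[O:4]`. Reading one drawing against the other, N8-C3 breaks and N8-C7 forms. N8 thereby leaves the carbonyl carbon and closes a three-membered ring with C7 and the other nitrogen. C3 stays attached to C5 and O4 alone and becomes the middle atom of a ketene unit. The reacting atoms N8, C3, C5 and C7 form a ring of four at the saddle point.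

The forecaster reasoned that every part of this exchange should be costly. It argued that the delocalization joining the amino group, the ring nitrogens and the carbonyl group would be destroyed. The bond from N8 to the carbonyl carbon was thought to be a strong one, and the forecaster judged that the new bond in a small ring with two nitrogens would give nothing of equal worth in return. The ketene was pictured by the forecaster as a high-energy cumulene. As relief the forecaster thought that the amino group on C7 could stabilize positive character developing there as N8 attacks. From this the forecaster concluded that the barrier should lie well above those of ordinary pericyclic chemistry. The forecaster inferred that the saddle point would look like the product, since it expected the step to cost energy overall. The old bond should then be largely broken there, and the forecaster expected the new one to be substantially formed yet still longer than in the finished small ring.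

The geometry comes before the energy. The calculation locates a saddle point with a single imaginary frequency of 482i cm-1, and it shows N8-C7 at 1.72 Å and N8-C3 at 1.78 Å at the transition state. For reference, the calculation gives N8-C3 measuring 1.41 Å at the reactant end of the path and N8-C7 measuring 1.45 Å at the product end of the path. The two distances at the saddle point can be set side by side: N8-C7 at the transition state, 1.72 Å, is shorter than N8-C3, 1.78 Å.

How far each bond has travelled is a matter of bond order, and here by bond order is meant the Wiberg bond order in the IAO basis, by charge the IAO charge, at B3LYP-D3(BJ)/def2-SVP. The calculation gives a bond order of 0.53 for N8-C7 at the transition state and a bond order of 0.52 for N8-C3. Expressed as progress, N8-C7 stands at 56% of its change in bond order, and N8-C3 stands at 53% of its change in bond order. On the relation of the two, N8-C7 and N8-C3 are about equally far along at the transition state, and the calculation assigns a synchronicity of 0.97 at the transition state. Over the whole course, along the path N8-C3 and N8-C7 change together, and the path has a single stage. The motion at the saddle point is divided differently: of the stretching of the two forming and breaking bonds in the imaginary mode, N8-C7 makes up 82%. The ketene end is described by a bond order of 1.44 for C3-C5 at the transition state and a bond order of 1.82 for C3-O4. On the positive character at the amino-bearing carbon, the calculation gives a charge of 0.22 e on C7 at the reactant end of the path and a charge of 0.34 e on C7 at the transition state.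

The question of cost remains. As convention, the level is ωB97M-V/def2-TZVP//B3LYP-D3(BJ)/def2-SVP in the gas phase and the energies are given in electronic energy, unless something else is named; a barrier is counted from the minimum at the reactant end of the path. The calculation gives a reaction energy of 60.0 kcal/mol in electronic energy between the minima at the two ends of the path at ωB97M-V/def2-TZVP//B3LYP-D3(BJ)/def2-SVP in the gas phase. As for the climb to the saddle point, on this one geometry the barrier in electronic energy above the minimum at the reactant end of the path in the gas phase comes to 83.7 kcal/mol at B3LYP-D3(BJ)/def2-SVP, 82.6 kcal/mol at M06-2X/def2-TZVP and 81.7 kcal/mol at ωB97M-V/def2-TZVP.

The four commitments can now be taken in turn. On the forming bond: the blind forecast of 1.70 Å for N8-C7 at the transition state came out 0.02 Å too short, which counts as a hit. On the breaking bond: the forecast of 2.10 Å for N8-C3 came out 0.32 Å too long. On the place of the saddle point along the path: the blind forecast that the transition state would be late does not hold: the saddle point is central. On the barrier: the blind forecast of 55.0 kcal/mol for the barrier in electronic energy above the minimum at the reactant end of the path at ωB97M-V/def2-TZVP//B3LYP-D3(BJ)/def2-SVP in the gas phase came out 26.7 kcal/mol too low.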